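What changes, bond by bond, in this step: `CC(=O)c1ccc([C@@H:9]([CH3:6])[O:1][CH:5]=[O:4])cc1>>CC(=O)c1ccc([CH:9]=[CH2:6])cc1.[O:1]=[CH:5][OH:4]`?

Start with the ring of six atoms in which the bonds change: at the transition state the reacting atoms H6, C6, C9, O1, C5 and O4 form that ring, in this order.

As drawn, from left to right, this step is an ester pyrolysis (syn elimination of an acid from a carboxylic or carbonic ester).

The molecule on the left, `CC(=O)c1ccc([C@@H:9]([CH3:6])[O:1][CH:5]=[O:4])cc1`, is the formate ester of a secondary benzylic alcohol. O1 is its single-bonded ester oxygen, joining C9 to the formyl carbon C5, and O4 is its carbonyl oxygen. C6 is a methyl carbon, and H6 is one of its three hydrogens. On the right stand two molecules: `C=Cc1ccc(C(C)=O)cc1`, a styrene with an acetyl group para to the vinyl group, and `O=CO`, formic acid.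

One bond forms and two break. H6-O4 is new on the product side, while H6-C6 and C9-O1 are gone. C6-C9 rises to a double bond, and this is the vinyl group of the styrene. O1-C5 rises to a double bond and C5-O4 drops to a single bond: O1 is the carbonyl oxygen of the acid, and O4 is its hydroxyl oxygen.

At the reacting atoms, C9 is benzylic, with the acetyl-bearing aryl ring attached, and it is a stereocentre in the ester and none in the styrene. C5 carries a hydrogen of its own, the one on the carbon of formic acid.

Everything here is at B3LYP-D3(BJ)/def2-SVP in the gas phase, the geometries and harmonic frequencies too; both reaction energies are differences between the separate, relaxed molecules of the two sides, product side less reactant side; the class is one in which one molecule becomes two. For this step the calculation gives a reaction energy of 18.9 kcal/mol in electronic energy and of 16.4 kcal/mol with zero-point energy: its correction is -2.5 kcal/mol. Every vibration keeps some energy even at absolute zero, its zero-point energy; where one molecule splits, some of its vibrations turn into translation and rotation of the two parts, which takes from the product side's zero-point energy. Over 8,144 computed steps of every class in which one molecule becomes two (up to 24 non-hydrogen atoms), the median of the corrections is -3.8 kcal/mol and four in five fall between -5.0 kcal/mol and -2.4 kcal/mol; without a class to go by, the estimate is the electronic reaction energy less 3.8 kcal/mol, give or take 1.4 kcal/mol. Narrowed to this class (226 counted steps) the median correction is -3.0 kcal/mol and four in five fall between -3.5 kcal/mol and -2.4 kcal/mol; the step told here stands inside that range. To estimate the reaction energy with zero-point energy of a further step of this class, take 3.0 kcal/mol off its electronic reaction energy and allow 0.6 kcal/mol, that range's farthest reach from its median; the two margins come from how far the corrections scatter; the error of the level itself is in neither. For this step the count of molecules alone leads to 15.1 kcal/mol, the calculation to 16.4 kcal/mol: a gap of 1.3 kcal/mol, inside the count's margin of 1.4 kcal/mol. Worked with the class's median, 18.9 kcal/mol less 3.0 kcal/mol comes to 15.9 kcal/mol, 0.5 kcal/mol from the computed 16.4 kcal/mol, inside the class's margin of 0.6 kcal/mol; of the two the class's rule lands nearer.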